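Question: which bonds must be made and broken in `C[C:3](C)=[CH2:7].[H]/[N:1]=[C:2](\C)O>>C[C:3]1(C)[NH:1][C:2](C)(O)[CH2:7]1`, what barrier does the calculation give for this step at two levels of theory, and what does that allow for on a next step of its class?

A carbon-carbon bond forms, a carbon-nitrogen bond forms, a carbon-carbon double bond becomes a single bond and a carbon-nitrogen double bond becomes a single bond: this step and the other members of its class, steps that start from two molecules, taken from a public data set and computed anew, share this pattern of bonds. For the class it counts which bonds change and which of them share an atom, nothing else in the molecules; no member has more than 10 non-hydrogen atoms.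

C2-C7 and N1-C3 are the two bonds to be made, and no bond breaks outright: C3-C7 drops to a single bond and C2-N1 drops to a single bond. One molecule, `[CH2:7]=[C:3](C)C`, is an alkene of four carbons, in which C3 carries two methyl groups and C7 is a methylene end with two hydrogens. The other, `[H]/[N:1]=[C:2](\C)O`, is an imidic acid, in which C2 carries a methyl group and a hydroxyl group and N1 carries one hydrogen. Each new bond joins an atom of one molecule to an atom of the other. At the saddle point the reacting atoms N1, C2, C7 and C3 form a ring of four atoms. The product `C[C:3]1(C)[CH2:7][C:2](C)(O)[NH:1]1` is an azetidine: C2 now bears its methyl and hydroxyl groups between N1 and C7, C3 bears its two methyl groups between N1 and C7, and N1 is an amine nitrogen with one hydrogen.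

Counted from the separated molecules: electronic energies, gas phase, geometries from B3LYP-D3(BJ)/def2-SVP throughout. 66.6 kcal/mol at B3LYP/def2-SVP, 58.9 kcal/mol at B3LYP-D3(BJ)/def2-SVP: this step's barrier moves by -7.7 kcal/mol between the two. For that change the class's median is -7.2 kcal/mol over 85 steps computed alike; eight of ten lie between -8.4 kcal/mol and -5.9 kcal/mol; this step lies inside that span. Take the barrier at B3LYP/def2-SVP of a next step computed alike and add the median of its class; the barrier at B3LYP-D3(BJ)/def2-SVP should lie within 1.3 kcal/mol of that: the sum lay that near in eight of ten or more of the steps counted. This step's own barriers, 66.6 kcal/mol at B3LYP/def2-SVP and 58.9 kcal/mol at B3LYP-D3(BJ)/def2-SVP, differ by 7.7 kcal/mol; the sum with the median, 59.4 kcal/mol, is 0.5 kcal/mol off, within the allowance. This step is itself among the 85 steps counted.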